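What is the barrier of `C[CH:7]=[C:8]=O.C[C:6](=O)[O:1]O>>C[C:6](=O)[C:8](=O)[CH:7](C)[O:1]O` in each of two calculations on one set of geometries, and what carries over to a next step of its class?

The bonds to be made are C6-C8 and O1-C7, and the bond to be broken is C6-O1. What changes in this step is this: a carbon-carbon bond forms, a carbon-oxygen bond forms, a carbon-oxygen bond breaks and a carbon-carbon double bond becomes a single bond; the class of this step holds steps that start from two molecules, taken from a public data set and computed anew, that share one pattern of such changes with it. In the steps of one class the same bonds change and the same ones share an atom; the members have at most 10 non-hydrogen atoms.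

Take the first molecule, `C[CH:7]=[C:8]=O`, a ketene. C8 stands between C7 and its own oxygen, with a double bond to each. C7 carries a methyl group and one hydrogen. The second molecule, `C[C:6](=O)[O:1]O`, is peracetic acid. Its C6 is a carbonyl carbon with a methyl group, and it has a single bond to O1. O1 is the inner oxygen of the peroxide link, and the outer oxygen bears a hydrogen. In the step, C7-C8 drops to a single bond. At the saddle point the reacting atoms C6, C8, C7 and O1 make a ring of four atoms. What is new in the product is a pair of neighbouring carbonyl groups at C6 and C8, joined by the C6-C8 bond, and a hydroperoxy group on C7, attached through O1, beside the methyl group and the hydrogen of C7.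

Barriers from the separated molecules, in electronic energy, in the gas phase, on geometries optimised at B3LYP-D3(BJ)/def2-SVP. The barrier of this step: 69.0 kcal/mol at B3LYP/def2-SVP; 62.7 kcal/mol at B3LYP-D3(BJ)/def2-SVP; the move, -6.3 kcal/mol. Its class, 179 steps computed alike, has a median of -6.4 kcal/mol for that change, with eight of ten from -8.1 kcal/mol to -5.2 kcal/mol: this step lies inside that span. What carries over to a next step computed alike is the barrier at B3LYP/def2-SVP plus the class's median, with an allowance of 1.7 kcal/mol, as an estimate of the barrier at B3LYP-D3(BJ)/def2-SVP: it held in eight of ten or more of these steps. Left as it stands, this step's 69.0 kcal/mol at B3LYP/def2-SVP lies 6.3 kcal/mol from its barrier at B3LYP-D3(BJ)/def2-SVP; the sum with the median, 62.6 kcal/mol, is 0.1 kcal/mol off, within the allowance. This step is one of the 179 steps counted.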